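In `C[N:4]=[C:2]=O` the nitrogen N4 carries a methyl group and is doubly bonded to C2, which is doubly bonded to a terminal oxygen as well. In `O[CH:1]=[O:5]` the carbon C1 bears a hydrogen and a hydroxyl group and is doubly bonded to O5.

Which bonds must change to reach `C[N:4]1[C:2](=O)[O:5][C@@H:1]1O`? N4-C1 forms and C2-O5 forms. C1-O5 drops to a single bond, and N4-C2 drops to a single bond. The terminal oxygen on C2 stays doubly bonded, and the hydroxyl group stays on C1, which becomes a stereocentre.

What shape does the saddle point have? The reacting atoms N4, C2, O5 and C1 form a ring of four atoms there. The geometries of the saddle point and of the minima on both sides were optimised at B3LYP-D3(BJ)/def2-SVP in the gas phase.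

How high is the climb to that ring? A convention is needed before any energy is named: what follows is electronic energy at B3LYP-D3(BJ)/def2-SVP in the gas phase wherever nothing else is named, with each barrier counted from the separated molecules. For the geometry's own level the calculation gives a barrier of 30.6 kcal/mol in electronic energy above the separated molecules at B3LYP-D3(BJ)/def2-SVP in the gas phase.

How much does this number move when the level changes while the geometries stay as they are? Every other level is a single point on those same structures. The nearest in name is the same functional and basis set with the dispersion term left off. There the calculation gives a barrier of 34.0 kcal/mol in electronic energy above the separated molecules at B3LYP/def2-SVP//B3LYP-D3(BJ)/def2-SVP in the gas phase. Against the geometry's own level, going from B3LYP-D3(BJ)/def2-SVP to B3LYP/def2-SVP//B3LYP-D3(BJ)/def2-SVP, in electronic energy in the gas phase, raises the barrier, counted from the separated molecules, by 3.4 kcal/mol.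

What does another functional with another basis set give? The calculation yields a barrier of 33.5 kcal/mol in electronic energy above the separated molecules at M06-2X/def2-TZVP//B3LYP-D3(BJ)/def2-SVP in the gas phase. Set beside the starting value, going from B3LYP-D3(BJ)/def2-SVP to M06-2X/def2-TZVP//B3LYP-D3(BJ)/def2-SVP, in electronic energy in the gas phase, raises the barrier, counted from the separated molecules, by 2.9 kcal/mol.

And the third functional, with that same second basis set? The calculation gives a barrier of 31.5 kcal/mol in electronic energy above the separated molecules at ωB97M-V/def2-TZVP//B3LYP-D3(BJ)/def2-SVP in the gas phase. As for the shift, going from B3LYP-D3(BJ)/def2-SVP to ωB97M-V/def2-TZVP//B3LYP-D3(BJ)/def2-SVP, in electronic energy in the gas phase, moves the barrier, counted from the separated molecules, by 0.9 kcal/mol, which counts as about the same.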